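How does the step `N#C/[CH:3]=[CH:5]\[CH2:7][O:9][CH:6]=[CH2:2]>>N#C[C@@H:3]([CH2:2][CH:6]=[O:9])[CH:5]=[CH2:7]` run, and how high is its barrier?

C2-C3 has to form and O9-C7 has to break: one bond made, one bond lost. Everything else in the step is a change of bond order among the same atoms. Reading the reactant `[CH2:2]=[CH:6][O:9][CH2:7]/[CH:5]=[CH:3]\C#N` along its chain gives the atoms in sequence: C3 carries the cyano group and is doubly bonded to C5; C5 is joined to the methylene carbon C7; C7 is joined to the oxygen O9; O9 is joined to C6; and C6 is doubly bonded to the terminal methylene carbon C2. As drawn, the cyano group and C7 stand cis across the double bond between C3 and C5. So this is an allyl vinyl ether, and C2 and C3, at the two ends of the six-atom stretch, are the pair that has to meet.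

The electrons can be followed with three arrows. The pair of the double bond between C2 and C6 goes into C2-C3, the new bond, so C2-C6 drops to a single bond. The pair of the double bond between C3 and C5 moves over to lie between C5 and C7, so C5-C3 drops to a single bond and C7-C5 rises to a double bond. The pair that holds C7 to O9 moves over to lie between C6 and O9, so C6-O9 rises to a double bond. The product `[CH2:7]=[CH:5][C@@H:3](C#N)[CH2:2][CH:6]=[O:9]` can then be read off: C6 is an aldehyde carbon with O9 as its carbonyl oxygen, C2 is a methylene carbon between C6 and C3, and C5 and C7 form a terminal vinyl group on C3. C3 keeps its cyano group and its hydrogen, and as drawn it is a stereocentre with four different groups. At the saddle point the six reacting atoms form a ring in the shape of a boat.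

Each number in a solvent rests on single points at the gas-phase geometries, in electronic energy at B3LYP-D3(BJ)/def2-SVP, and is set against the gas phase; the barrier is counted from the minimum at the reactant end of the path; up to 0.5 kcal/mol counts as about the same. For this rearrangement the calculation finds a barrier of 34.1 kcal/mol in the gas phase. In acetonitrile the conductor-like model lowers the barrier by 0.8 kcal/mol and SMD lowers it by 0.3 kcal/mol: the second counts as about the same as in the gas phase. In toluene the conductor-like model lowers the barrier by 0.4 kcal/mol and SMD lowers it by 0.3 kcal/mol: both count as about the same as in the gas phase. In the conductor-like model the barrier comes out about the same in acetonitrile and in toluene: 0.4 kcal/mol apart. By charge is meant the IAO charge. The labelled atoms are the six chain atoms C2, C3, C5, C7, O9 and C6 as drawn, and at them C2-C3 forms, O9-C7 breaks, C6-O9 and C7-C5 rise to double bonds, and C2-C6 and C5-C3 drop to single bonds. At the transition state the labelled atoms bear 0.16 e more charge, signs aside, than at the reactant end of the path. Of every 100 steps computed alike whose labelled atoms bear over 0.10 e more charge, signs aside, at the transition state, acetonitrile in the conductor-like model lowers the barrier in 71, leaves it about the same in 20 and raises it in 9: this step is one of the 71 with the lower barrier; in SMD acetonitrile leaves this step's barrier about the same.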